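Which bonds have to be made and which broken when `CO[C:4]1=[C:6](COC(C)=O)[CH2:1][N:2]=[N:7][CH2:5]1>>CO[C:4]([C:6](COC(C)=O)=[CH2:1])=[CH2:5].[N:2]#[N:7]` is read from left to right?

The step drawn here, read from left to right, is a retro-Diels-Alder loss of dinitrogen from a 3,6-dihydropyridazine to a diene.

Two bonds have to break, C1-N2 and C5-N7, and no pair of atoms that stands apart on the left is joined on the right. What is made lies between atoms already bonded to each other. C1-C6 rises to a double bond, and C4-C5 rises to a double bond. C6-C4 drops to a single bond. N2-N7 rises to a triple bond.

Now the molecules themselves. The one reactant, `CO[C:4]1=[C:6](COC(C)=O)[CH2:1][N:2]=[N:7][CH2:5]1`, is a six-membered ring of four carbons and two adjacent nitrogens, and those nitrogens share a double bond. C1 and C5 are its two methylene groups, each with two hydrogens, and each is tied to one nitrogen: C1 to N2, C5 to N7. C4 carries a methoxy group. C6 carries a methylene group that links it to the oxygen of an acetate ester. The right side holds two molecules. One is the open-chain diene `[CH2:1]=[C:6](COC(C)=O)[C:4](=[CH2:5])OC`, in which C1 and C5 are the two terminal methylene ends and C4 and C6 are the inner carbons. The other is dinitrogen, `[N:2]#[N:7]`, made of N2 and N7 alone.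

Both reaction energies are differences between the separate, relaxed molecules of the two sides, product side less reactant side; a single level serves throughout, B3LYP-D3(BJ)/def2-SVP in the gas phase, for geometries and harmonic frequencies too; the class is one in which one molecule becomes two; 298.15 K, every species an ideal gas at 1 atm. This step has an electronic reaction energy of -32.5 kcal/mol; in free energy it stands at -46.7 kcal/mol: a correction of -14.2 kcal/mol. By itself the entropy term is -11.9 kcal/mol: each of the two products has translation and rotation of its own, where the one reactant had a single share; the rest of the correction, -2.3 kcal/mol, is zero-point energy and thermal enthalpy. Whatever the class, over 8,144 computed steps in which one molecule becomes two, the largest with 24 non-hydrogen atoms, the corrections have their median at -15.1 kcal/mol; -17.1 kcal/mol to -13.3 kcal/mol holds four in five; where no class is known, take 15.1 kcal/mol off the electronic reaction energy and keep a margin of 2.0 kcal/mol. The margin is too narrow for some kinds of splitting, though, which take off about 18 kcal/mol. In this class by itself 345 steps are counted: a median correction of -14.8 kcal/mol, with four in five from -15.4 kcal/mol to -14.1 kcal/mol; this step's own correction lies inside that range. To estimate the reaction energy in free energy of a further step of this class, take 14.8 kcal/mol off its electronic reaction energy and allow 0.7 kcal/mol, as far as that range reaches from the median; a margin here is on the correction alone, not on the reaction energy's own accuracy. For this step the count of molecules alone leads to -47.6 kcal/mol, the calculation to -46.7 kcal/mol: a gap of 0.9 kcal/mol, inside the count's margin of 2.0 kcal/mol. The class's rule, worked likewise: -32.5 kcal/mol less 14.8 kcal/mol gives -47.3 kcal/mol, 0.6 kcal/mol from the computed -46.7 kcal/mol, inside the class's margin of 0.7 kcal/mol; the nearer estimate is the class's. This step's electronic reaction energy is better taken from ωB97M-V/def2-TZVP, which on the same geometries gives -38.6 kcal/mol.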